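Look at the two molecules as drawn before you think about any energy. On one side you have `CC[C:2]#[N+:1][CH2-:7]`: C2 carries an ethyl group and is bonded to N1, and N1 is bonded to C7, a methylene end with a formal negative charge next to the positively charged nitrogen. On the other side stands `CO[C:3](C)=[CH2:8]`: C3 carries a methyl group and a methoxy group, and its double-bond partner C8 is a bare terminal methylene. Each molecule thus offers one substituted carbon and one unsubstituted carbon.

How can these two meet? Each molecule brings two ends, and there are two ways to pair them. In the substituted carbon at unsubstituted carbon path, C2-C8 forms and C7-C3 forms: `CC[C:2]#[N+:1][CH2-:7].CO[C:3](C)=[CH2:8]>>CC[C:2]1=[N:1][CH2:7][C@@:3](C)(OC)[CH2:8]1`. In the substituted carbon at substituted carbon path, C2-C3 forms and C7-C8 forms: `CC[C:2]#[N+:1][CH2-:7].CO[C:3](C)=[CH2:8]>>CC[C:2]1=[N:1][CH2:7][CH2:8][C@:3]1(C)OC`. Either way a five-membered ring closes with a carbon-nitrogen double bond inside it: `CC[C:2]1=[N:1][CH2:7][C@@:3](C)(OC)[CH2:8]1` in one case and `CC[C:2]1=[N:1][CH2:7][CH2:8][C@:3]1(C)OC` in the other. In the one product C3 is bonded to C7 and C8, in the other to C2 and C8.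

So which pairing comes with the lower barrier? Here is what one forecaster expected from the structures alone. The forecaster reasoned that the filled orbital of the enol ether would meet the empty orbital of the dipole. The forecaster thought that this empty orbital would be concentrated on C2. It reasoned that the filled orbital would be polarized toward C8. The best overlap should therefore join C2 to C8 and leave C7 to close onto C3. The forecaster argued that bonding C2 to C3 would press the ethyl group against the methyl and methoxy groups. It judged that these two arguments would reinforce each other. The forecaster expected that the substituted carbon at unsubstituted carbon path would have the lower barrier, and it expected a clear gap between the two transition states.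

Now to the energies. Unless something else is named, an energy here is an electronic energy at ωB97M-V/def2-TZVP on geometries from B3LYP-D3(BJ)/def2-SVP in the gas phase and a barrier is counted from the separated molecules. Take the ordering of the two barriers. The blind forecast that the substituted carbon at unsubstituted carbon path would have the lower barrier does not hold: the barrier in electronic energy above the separated molecules at ωB97M-V/def2-TZVP//B3LYP-D3(BJ)/def2-SVP in the gas phase on the substituted carbon at substituted carbon path, 11.7 kcal/mol, is lower than that on the substituted carbon at unsubstituted carbon path, 13.9 kcal/mol. How wide is the gap itself? The blind forecast of 4.0 kcal/mol for the gap by which the substituted carbon at unsubstituted carbon path would lie below the other, both barriers taken in electronic energy above the separated molecules at ωB97M-V/def2-TZVP//B3LYP-D3(BJ)/def2-SVP in the gas phase, came out 6.2 kcal/mol too large. From the calculation alone, the barrier in electronic energy above the separated molecules at ωB97M-V/def2-TZVP//B3LYP-D3(BJ)/def2-SVP in the gas phase of the substituted carbon at substituted carbon path lies 2.2 kcal/mol below that of the substituted carbon at unsubstituted carbon path. The substituted carbon at substituted carbon path is favoured over the substituted carbon at unsubstituted carbon path, of the paths computed.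

What do the two transition states look like? Start with the bonds. Bond orders are Wiberg bond orders in the IAO basis and charges are IAO charges, at B3LYP-D3(BJ)/def2-SVP. How far have the new bonds come? C2-C8 stands at 26% of its change in bond order at the transition state of the substituted carbon at unsubstituted carbon path, and C7-C3 stands at 26% of its change in bond order. C2-C8 and C7-C3 are about equally far along at the transition state of the substituted carbon at unsubstituted carbon path. Turn now to the rival path. C2-C3 stands at 26% of its change in bond order at the transition state of the substituted carbon at substituted carbon path, and C7-C8 stands at 26% of its change in bond order. At the transition state of the substituted carbon at substituted carbon path, C7-C8 and C2-C3 are about equally far along. And where along the path do these saddle points stand? The transition state is early in both paths.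

Next, the charges, atom by atom. For the carbon with the ethyl group, the charge on C2 at the transition state of the substituted carbon at unsubstituted carbon path, 0.06 e, and that at the transition state of the substituted carbon at substituted carbon path, 0.04 e, are about the same. At the methylene end of that molecule, the charge on C7 at the transition state of the substituted carbon at unsubstituted carbon path, -0.27 e, is more negative than that at the transition state of the substituted carbon at substituted carbon path, -0.24 e. The partner's two carbons come next, with a charge of -0.38 e on C8 at the transition state of the substituted carbon at unsubstituted carbon path and a charge of 0.18 e on C3. Across the fork, these atoms show a charge of -0.40 e on C8 at the transition state of the substituted carbon at substituted carbon path and a charge of 0.20 e on C3.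

And the two products? The reaction energy in electronic energy between the separate, relaxed molecules of the two sides at ωB97M-V/def2-TZVP//B3LYP-D3(BJ)/def2-SVP in the gas phase on the substituted carbon at unsubstituted carbon path, -72.8 kcal/mol, and that on the substituted carbon at substituted carbon path, -72.3 kcal/mol, are about the same. Finally, take the barriers once more from the geometry calculations: the barrier in electronic energy above the separated molecules at B3LYP-D3(BJ)/def2-SVP in the gas phase on the substituted carbon at substituted carbon path, 8.7 kcal/mol, is lower than that on the substituted carbon at unsubstituted carbon path, 10.5 kcal/mol.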